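Let me start with what is drawn. `N[C:9](=O)[CH2:3][C:4](=O)[O:2]O>>O=[C:4]=[CH2:3].N[C:9](=O)[O:2]O` I read the left side. C3 is a methylene carbon with a carbonyl carbon on each side. C9 carries an amino group and a carbonyl oxygen. C4 carries a carbonyl oxygen and O2. O2 carries a hydroxy group. On the right I find two molecules. One holds C3 and C4, and C4 keeps its carbonyl oxygen. The other holds C9, its amino group and its carbonyl oxygen, with O2 attached.

So I list the changes. C9-O2 forms. C3-C9 breaks. C4-O2 breaks. C3-C4 rises to a double bond. O2 has changed partners, from C4 to C9. At the saddle point the reacting atoms C3, C4, C9 and O2 form a ring of four atoms.

Now I fix the geometries. The saddle point and the minima on both sides were optimised at B3LYP-D3(BJ)/def2-SVP. Every other level is a single point on those geometries. How high is this barrier? How far does the number differ from level to level? What is the reaction energy at each level?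

Barriers are counted from the minimum at the reactant end of the path; unless something else is named they are given in electronic energy, in the gas phase, at B3LYP-D3(BJ)/def2-SVP.

I take the shifts before the barriers. The dispersion term comes up for the geometry's own level. At B3LYP-D3(BJ)/def2-SVP, in electronic energy, the D3(BJ) dispersion term moves the barrier, counted from the minimum at the reactant end of the path, by 0.3 kcal/mol, which counts as about the same. Next comes the remaining single point. In electronic energy in the gas phase, the change from B3LYP-D3(BJ)/def2-SVP to ωB97M-V/def2-TZVP//B3LYP-D3(BJ)/def2-SVP lowers the barrier, counted from the minimum at the reactant end of the path, by 1.2 kcal/mol.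

Now the barriers themselves, with the geometry's own level at the head. On the geometries optimised at B3LYP-D3(BJ)/def2-SVP, the saddle point's and those of the minima on both sides, the barrier in electronic energy above the minimum at the reactant end of the path in the gas phase comes to 73.7 kcal/mol at B3LYP-D3(BJ)/def2-SVP, 74.0 kcal/mol at B3LYP/def2-SVP and 72.6 kcal/mol at ωB97M-V/def2-TZVP.

Now the reaction energies, in the same order of levels. This step carries a reaction energy in electronic energy between the minima at the two ends of the path at B3LYP-D3(BJ)/def2-SVP in the gas phase that comes to 26.7 kcal/mol. For the same two minima I note a reaction energy in electronic energy between the minima at the two ends of the path at B3LYP/def2-SVP//B3LYP-D3(BJ)/def2-SVP in the gas phase that comes to 25.4 kcal/mol. The calculation closes with a reaction energy in electronic energy between the minima at the two ends of the path at ωB97M-V/def2-TZVP//B3LYP-D3(BJ)/def2-SVP in the gas phase that comes to 24.6 kcal/mol.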